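Start with what is drawn. The azomethine ylide `CC(C)/[CH:1]=[N+:7](/C)[CH2-:4]` has a carbon end on either side of N7, and the two ends are unlike: C1 carries an isopropyl group and one hydrogen, while C4 is a bare methylene end. N7 itself carries a methyl group. The alkyne `c1coc([C:9]#[CH:3])n1` also has two unlike ends: C9 carries the oxazole ring, joined through the ring carbon that sits between oxygen and nitrogen, and C3 carries only a hydrogen.

Each end of the ylide has to find one end of the alkyne, and that gives a fork with two ways of pairing them. In the substituted carbon at unsubstituted carbon path, C1-C3 and C4-C9 form: `CC(C)/[CH:1]=[N+:7](/C)[CH2-:4].c1coc([C:9]#[CH:3])n1>>CC(C)[C@@H:1]1[N:7](C)[CH2:4][C:9](c2ncco2)=[CH:3]1`. The product is `CC(C)[C@H:1]1[CH:3]=[C:9](c2ncco2)[CH2:4][N:7]1C`, with C3 standing between the carbon that bears the isopropyl group and the carbon that bears the oxazole ring. In the substituted carbon at substituted carbon path, C1-C9 and C4-C3 form: `CC(C)/[CH:1]=[N+:7](/C)[CH2-:4].c1coc([C:9]#[CH:3])n1>>CC(C)[C@H:1]1[N:7](C)[CH2:4][CH:3]=[C:9]1c1ncco1`. The product is `CC(C)[C@@H:1]1[C:9](c2ncco2)=[CH:3][CH2:4][N:7]1C`, and there the isopropyl and oxazole groups stand on neighbouring ring carbons. Either way two bonds form and a ring of five atoms results, with N7 in it. The C1-N7 bond drops to a single bond in both paths, and the triple bond of the alkyne becomes the double bond of the ring.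

From these drawings alone the forecaster reasoned that the isopropyl group would push electron density toward C1. It reasoned that nucleophilic character would shift to the bare end C4. The oxazole ring was expected to pull density toward itself and leave C3 as the more electrophilic alkyne carbon. The forecaster thought that C4 with C3 would be the best orbital match. Neighbouring groups in that product should work against this pairing, but the forecaster judged that their effect would be weakly felt at the saddle point. The forecaster expected that the substituted carbon at substituted carbon path would have the lower barrier.

The level is ωB97M-V/def2-TZVP//B3LYP-D3(BJ)/def2-SVP in the gas phase, the energies are given in electronic energy and a barrier is counted from the separated molecules, unless something else is named. The blind forecast that the substituted carbon at substituted carbon path would have the lower barrier does not hold: the barrier in electronic energy above the separated molecules at ωB97M-V/def2-TZVP//B3LYP-D3(BJ)/def2-SVP in the gas phase on the substituted carbon at substituted carbon path, -3.4 kcal/mol, and that on the substituted carbon at unsubstituted carbon path, -3.4 kcal/mol, are about the same.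

Each of those barriers belongs to a saddle point, and a chemist wants to see how each one is put together. The reacting atoms form a ring of five atoms at each transition state, and the two new bonds can be measured there. For the charges and anything on how far the bonds have come, the charges are IAO charges and the bond orders are of Wiberg's kind, in the IAO basis, at B3LYP-D3(BJ)/def2-SVP. On the path that joins the isopropyl carbon to the hydrogen-bearing end of the alkyne, C1-C3 at the transition state of the substituted carbon at unsubstituted carbon path, 2.42 Å, is shorter than C4-C9, 2.69 Å. Where the isopropyl carbon meets the oxazole-bearing end instead, C1-C9 at the transition state of the substituted carbon at substituted carbon path, 2.80 Å, is longer than C4-C3, 2.36 Å.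

Back to the energy: the barrier in electronic energy above the separated molecules at ωB97M-V/def2-TZVP//B3LYP-D3(BJ)/def2-SVP in the gas phase of the substituted carbon at unsubstituted carbon path and that of the substituted carbon at substituted carbon path lie 0.0 kcal/mol apart, which counts as about the same. The substituted carbon at unsubstituted carbon path and the substituted carbon at substituted carbon path lie too close to name a winner.

The next question for anyone planning this reaction is where along the path the saddle points sit, and the transition state is early in both paths. The bare methylene end gives one direct comparison of charge: the charge on C4 at the transition state of the substituted carbon at substituted carbon path, -0.31 e, and that at the transition state of the substituted carbon at unsubstituted carbon path, -0.31 e, are about the same. The products come next, and the reaction energy in electronic energy between the separate, relaxed molecules of the two sides at ωB97M-V/def2-TZVP//B3LYP-D3(BJ)/def2-SVP in the gas phase on the substituted carbon at substituted carbon path, -93.5 kcal/mol, and that on the substituted carbon at unsubstituted carbon path, -93.9 kcal/mol, are about the same. Last comes a second pair of barriers for the same two saddle points, where the barrier in electronic energy above the separated molecules at B3LYP-D3(BJ)/def2-SVP in the gas phase on the substituted carbon at unsubstituted carbon path, -6.8 kcal/mol, is higher than that on the substituted carbon at substituted carbon path, -8.4 kcal/mol.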